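All four paths start from the same pair of molecules, the diene `F/[CH:7]=[CH:1]/[CH:9]=[CH2:6]` and the brominated ester `COC(=O)[C:8](Br)=[CH2:3]`. Fluorine stands on C7 at one end of the diene, and C6 is the methylene end. Bromine and the ester group both stand on C8, and C3 is the methylene end of that double bond. Two new carbon-carbon bonds form in the same step, and the old bonds change alike on every path: C6-C9, C1-C7 and C8-C3 each drop to a single bond, and C9-C1 rises to a double bond. Every product is a six-membered carbon ring with its double bond between C9 and C1, with fluorine still on C7 and with bromine and the ester group still on C8.

The fork lies in which ends meet. In the meta pairing, C6-C8 and C7-C3 are the new bonds, and the carbon with fluorine and the carbon with bromine end up with C3 between them. In the ortho pairing, C6-C3 and C7-C8 are the new bonds, and those two carbons end up bonded to each other. Each pairing then goes by two names, endo and exo, with the same bonds changing under either name. Four products have to be kept apart: endo meta leads to `COC(=O)[C@@:8]1(Br)[CH2:6][CH:9]=[CH:1][C@@H:7](F)[CH2:3]1`, endo ortho to `COC(=O)[C@:8]1(Br)[CH2:3][CH2:6][CH:9]=[CH:1][C@@H:7]1F`, exo meta to `COC(=O)[C@@:8]1(Br)[CH2:6][CH:9]=[CH:1][C@H:7](F)[CH2:3]1` and exo ortho to `COC(=O)[C@@:8]1(Br)[CH2:3][CH2:6][CH:9]=[CH:1][C@@H:7]1F`. Within a pairing, the two products have the same connections and differ at one of the two stereocentres, C7 in the meta pair and C8 in the ortho pair. At each transition state the reacting atoms form a ring of six atoms, and the ester's carbonyl group is s-cis to the C8-C3 double bond on all four paths.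

Anyone planning this reaction has three things to ask. Which pairing, meta or ortho, has the smaller barrier? Does the name endo or exo matter on top of that? And how evenly do the two new bonds grow?

To judge the bonds we need a yardstick: the bond orders are of Wiberg's kind, in the IAO basis and the charges are IAO charges, at B3LYP-D3(BJ)/def2-SVP. For the heights, the level is ωB97M-V/def2-TZVP//B3LYP-D3(BJ)/def2-SVP in the gas phase and the energies are given in electronic energy, unless something else is named; a barrier is counted from the separated molecules.

Endo meta comes first. On average the two forming bonds stand at 34% of their change in bond order at the transition state of the endo meta path. The computed path has a 17.0 kcal/mol barrier in electronic energy above the separated molecules at ωB97M-V/def2-TZVP//B3LYP-D3(BJ)/def2-SVP in the gas phase on the endo meta path.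

Endo ortho swaps the pairing to C6-C3 and C7-C8. On average the two forming bonds stand at 34% of their change in bond order at the transition state of the endo ortho path. Here the calculation arrives at a 15.9 kcal/mol barrier in electronic energy above the separated molecules at ωB97M-V/def2-TZVP//B3LYP-D3(BJ)/def2-SVP in the gas phase on the endo ortho path.

Exo meta returns to C6-C8 and C7-C3 under the other name. On average the two forming bonds stand at 34% of their change in bond order at the transition state of the exo meta path. This path shows a 17.6 kcal/mol barrier in electronic energy above the separated molecules at ωB97M-V/def2-TZVP//B3LYP-D3(BJ)/def2-SVP in the gas phase on the exo meta path.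

Exo ortho has C6-C3 and C7-C8 again. On average the two forming bonds stand at 34% of their change in bond order at the transition state of the exo ortho path. The optimised structure of this path goes with a 16.4 kcal/mol barrier in electronic energy above the separated molecules at ωB97M-V/def2-TZVP//B3LYP-D3(BJ)/def2-SVP in the gas phase on the exo ortho path.

Now the two ortho paths, side by side. The barrier in electronic energy above the separated molecules at ωB97M-V/def2-TZVP//B3LYP-D3(BJ)/def2-SVP in the gas phase of the exo ortho path and that of the endo ortho path lie 0.5 kcal/mol apart, which counts as about the same. The endo ortho path and the exo ortho path lie too close to name a winner. Set exo meta beside endo ortho: going from the exo meta path to the endo ortho path lowers the barrier in electronic energy above the separated molecules at ωB97M-V/def2-TZVP//B3LYP-D3(BJ)/def2-SVP in the gas phase by 1.7 kcal/mol, from 17.6 kcal/mol to 15.9 kcal/mol. Endo meta goes beside endo ortho next: going from the endo ortho path to the endo meta path raises the barrier in electronic energy above the separated molecules at ωB97M-V/def2-TZVP//B3LYP-D3(BJ)/def2-SVP in the gas phase by 1.1 kcal/mol, from 15.9 kcal/mol to 17.0 kcal/mol. Across the two pairings, the barrier in electronic energy above the separated molecules at ωB97M-V/def2-TZVP//B3LYP-D3(BJ)/def2-SVP in the gas phase on the exo ortho path, 16.4 kcal/mol, and that on the endo meta path, 17.0 kcal/mol, are about the same. The series as a whole has a range of 1.7 kcal/mol between the lowest and the highest value of the barrier in electronic energy above the separated molecules at ωB97M-V/def2-TZVP//B3LYP-D3(BJ)/def2-SVP in the gas phase in the series.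

What sets the transition states apart? How far along is each one? The transition state is early in all four paths.

Which new bond has come further? For the meta pairing, at the transition state of the endo meta path, C7-C3 is further along than C6-C8, and C7-C3 is further along than C6-C8 at the transition state of the exo meta path. For the ortho pairing, C6-C3 is further along than C7-C8 at the transition state of the endo ortho path, and C6-C3 is further along than C7-C8 at the transition state of the exo ortho path.

And how even is the growth of the two bonds? In rising order of the synchronicity at the transition state: the endo ortho path, 0.56, and the exo ortho path, 0.60, about the same; the endo meta path, 0.72, and the exo meta path, 0.74, about the same.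

The two carbons of the brominated ester can be looked at next. The calculation has a charge of -0.12 e on C8 at the transition state of the endo meta path and a charge of -0.26 e on C3. Beside these stand a charge of -0.15 e on C8 at the transition state of the endo ortho path and a charge of -0.23 e on C3.

And once the ring is closed, where do the four products lie? In rising order of the reaction energy in electronic energy between the separate, relaxed molecules of the two sides at ωB97M-V/def2-TZVP//B3LYP-D3(BJ)/def2-SVP in the gas phase: the exo meta path, -50.7 kcal/mol, and the endo ortho path, -50.4 kcal/mol, and the endo meta path, -50.1 kcal/mol, about the same; the exo ortho path, -48.9 kcal/mol.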